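On seeing `c1c(c(c2ccccc2o1)=O)/C=N/c1[c:3](cccc1)[O-:7].C[CH2:5][Br:6]>>c1cccc(/N=C/c2c(=O)c3ccccc3oc2)[c:3]1[O:7][CH2:5]C.[Br-:6]`, the forecaster pictured a single backside displacement. The change drawn is a substitution of halide by an aryloxide. The substrate carries its formal negative charge on O7, which is bonded to the ring carbon C3. The imine nitrogen stands on the neighbouring ring carbon. In the bromoethane, the methylene carbon C5 bears Br6 and a methyl group. Across the step, O7-C5 forms and C5-Br6 breaks, and the bromide ends up as a separate anion.

The forecaster reasoned that O7 would attack C5 and that bromide would leave from the opposite side. The anion was expected to be a fairly weak nucleophile. The forecaster argued that its charge would spread into the benzene ring and on through the imine, and mistakenly took it to reach the carbonyl group beyond, which is cross-conjugated and cannot accept the charge by resonance. That stabilisation should be largely lost as the oxygen commits its lone pair to C5, which should raise the barrier. Bromide was expected to lower the barrier as a good leaving group. From these two effects the forecaster inferred a value for the barrier.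

The reaction was expected to be exothermic, since a strong carbon-oxygen bond would form and bromide would be a stable anion. The delocalised anion should keep that release of energy moderate. The transition state should therefore be fairly balanced. The forecaster assumed that a weak nucleophile would need close approach, so that the forming bond would be tight.

Both geometries and energies are those of a neural network potential, OrbMol v2. The zero is the complex of both partners, in gas-phase electronic energy, if nothing else is said. How high is the step? The computation shows a 14.5 kcal/mol barrier. The blind forecast of 19.0 kcal/mol for the barrier was 4.5 kcal/mol too high. The barrier comes from a single initial conformer.

How far have the bonds changed? The charges and the Wiberg bond orders stem from GFN2-xTB. Around C5, the computed structure shows a bond order of 0.31 for O7-C5 at the saddle point and a bond order of 0.53 for C5-Br6. The aryl side of the oxygen contributes a bond order of 1.37 for C3-O7.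

The lengths come next. On the bromide side, the optimised structures have C5-Br6 measuring 1.98 Å at the start of the path and C5-Br6 at 2.43 Å in the transition state. The forecast of 2.38 Å for C5-Br6 came out 0.05 Å too short. On the oxygen side, they have O7-C5 at 1.44 Å at the path's end and O7-C5 at 2.08 Å at the saddle. The forecast of 2.00 Å for O7-C5 ended up 0.08 Å too short. The potential mimics ωB97M-V in def2-TZVPD.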